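Which bonds change when a nitrile sulfide meets this alkyne, and what margin do I keep on the barrier?

Begin with what the drawing puts on the reacting atoms: `c1ccc([C:9]#[N+:8][S-:6])cc1.Fc1c(F)c(F)c([C:5]#[CH:7])c(F)c1F>>Fc1c(F)c(F)c(-[c:5]2[s:6][n:8][c:9](-c3ccccc3)[cH:7]2)c(F)c1F`.

As drawn, from left to right, this step is a 1,3-dipolar cycloaddition of a nitrile sulfide to an alkyne.

The nitrile sulfide is a chain of three atoms, C9, N8 and S6. C9 carries a phenyl ring and is joined by a triple bond to N8; N8 bears the formal positive charge, and S6, at the end of the chain, bears the formal negative charge. The alkyne is terminal: C7 carries one hydrogen, and C5, its partner in the triple bond, carries a pentafluorophenyl ring, with fluorine on each of the five free positions of that ring.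

Two bonds form, and both join the two molecules. C9-C7 is the new bond between the phenyl-bearing carbon and the hydrogen-bearing alkyne carbon. S6-C5 is the new bond between the sulfur end of the chain and the carbon with the pentafluorophenyl ring. The product is an isothiazole, a five-membered ring of S6, N8, C9, C7 and C5, in which C7 stands between C9 and C5. C9-N8 and C7-C5, each drawn as a triple bond in its reactant, are ring bonds of the product.

Nothing was optimised in a solvent model: the gas-phase geometries are kept, and the energy in such a model is computed on them as they are; the zero of every barrier is the separated molecules; one level serves throughout, B3LYP-D3(BJ)/def2-SVP, and the energies are electronic. This step's barrier is 5.8 kcal/mol in the gas phase and 8.2 kcal/mol in a conductor-like polarizable continuum model of acetonitrile: the change of medium shifts the barrier by +2.4 kcal/mol. In the class as counted, 413 steps, the shift of the barrier has +2.5 kcal/mol as its median and +1.9 kcal/mol to +3.8 kcal/mol as the span of eight in ten; this step, itself counted, lies within that span. For a further step that belongs to this class, the class's rule gives that step's barrier in the conductor-like model of acetonitrile as the one in the gas phase plus 2.5 kcal/mol, in most cases within 1.3 kcal/mol (so far does the span reach from its median); the margin is as wide as the shift scatters in the class and says nothing of a model's accuracy; more than half of the median shift is margin here (1.3 kcal/mol of 2.5 kcal/mol): the direction carries to a further step, the size much less so. This step's barrier by the rule is 5.8 kcal/mol plus 2.5 kcal/mol, which is 8.3 kcal/mol; computed in the conductor-like model of acetonitrile, the barrier is 8.2 kcal/mol, and that leaves 0.1 kcal/mol, inside the margin; had nothing been added, 2.4 kcal/mol would lie between the two.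

How often such an estimate holds was counted on some computed cases of the class; for further cases it may hold less often.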